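`O=[c:3]1[o:2][n:7][c:9](-[c:4]2ccc(-c3cccc(F)c3)nc2)[o:6]1`

A pyridine ring sits on C9 of the five-membered ring in this drawing: `O=[c:3]1[o:2][n:7][c:9](-[c:4]2ccc(-c3cccc(F)c3)nc2)[o:6]1>>O=[C:3]=[O:2].Fc1cccc(-c2cc[c:4]([N:7]=[C:9]=[O:6])cn2)c1`. The step drawn here, read from left to right, is a loss of carbon dioxide from a dioxazolone to an isocyanate (the Lossen type).

The five-membered ring of the reactant runs C3, O2, N7, C9, O6 and back to C3. C3 is the carbonyl carbon: it carries an oxygen outside the ring and has a ring oxygen on each side, O2 and O6. O2 links C3 to the ring nitrogen N7, which gives the ring its nitrogen-oxygen bond, N7-O2. N7 bears no substituent. C9 stands between N7 and O6, and its one substituent is the pyridine ring, attached through the ring carbon C4. The pyridine nitrogen stands one atom away from C4. The carbon on the far side of that nitrogen carries a phenyl ring with one fluorine on it, meta to the link between the two rings. These outer atoms take no part in any bond change as drawn.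

Three bonds break: C4-C9, N7-O2 and C3-O6. One bond forms: C4-N7, so the pyridine carbon C4 exchanges its bond to carbon for a bond to nitrogen. The five-membered ring is gone in the products. O2-C3 rises to a double bond, which gives `O=[C:3]=[O:2]`, made up of C3, O2 and the former carbonyl oxygen. C9-O6 rises to a double bond, which gives `[O:6]=[C:9]=[N:7][c:4]1ccc(-c2cccc(F)c2)nc1`, where the pyridine ring bears the chain of N7, C9 and O6 at C4.

On geometries from B3LYP-D3(BJ)/def2-SVP throughout: electronic energies in the gas phase, with barriers from the reactant at its lowest located minimum. This step's barrier reads 41.9 kcal/mol at B3LYP-D3(BJ)/def2-SVP and 44.8 kcal/mol at ωB97M-V/def2-TZVP, a move by +2.9 kcal/mol. For that change the class's median is +3.4 kcal/mol over 132 steps computed alike; eight of ten lie between +2.7 kcal/mol and +4.7 kcal/mol; this step lies inside that span. For a next step of this class computed alike: add the class's median to the barrier at B3LYP-D3(BJ)/def2-SVP and allow for 1.3 kcal/mol: so near the sum came to the barrier at ωB97M-V/def2-TZVP in eight of ten or more of these steps. For this step the sum is 45.3 kcal/mol and the barrier at ωB97M-V/def2-TZVP 44.8 kcal/mol: 0.5 kcal/mol apart, within the allowance.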